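The forecaster had the drawn structures, the list of bonds that change, the level and the medium in front of it, and it saw no number from the calculation. Start, then, with the drawing. Partner A is `[BH3-:6][NH3+:3]`, which bears N3, H6, B6 and H3, and partner B is `CC/[CH:8]=[N:4]/C`, which bears N4 and C8. In partner A, boron and nitrogen are joined by a single bond, each carries three hydrogens, boron has a formal minus charge and nitrogen a formal plus. H6 is one of the hydrogens on B6, and H3 is one of those on N3. In partner B, C8 bears an ethyl group and one hydrogen, N4 bears a methyl group, and the two atoms are joined by a double bond. The bonds that must go are B6-H6 and H3-N3, the bonds that must form are H6-C8 and H3-N4, and C8-N4 drops to a single bond. So H6 and H3 both move from partner A to partner B in the same step.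

From this the forecaster reasoned that H6 would move as a hydride to C8 and that H3 would move as a proton to N4. The forecaster argued that the two transfers should be coupled, with B6, H6, C8, N4, H3 and N3 closing a cycle. The forecaster judged the ethyl group on C8 and the methyl group on N4 to be weak influences. The forecaster expected the step to give off energy, and it reasoned that the barrier should therefore stay out of the high range. The forecaster thought the hydride move would carry the barrier, and it pictured H6 roughly midway between B6 and C8. The forecaster expected H3 to stay close to N3, with the H3-N3 bond only mildly stretched. The forecaster concluded that the transition state would be central, looking neither like the reactants nor like the products.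

Now to the calculation. The level is ωB97M-V/def2-TZVP//B3LYP-D3(BJ)/def2-SVP in the gas phase and the energies are given in electronic energy, unless something else is named; a barrier is counted from the complex of the two partners. For the whole step it finds a reaction energy in electronic energy between the minima at the two ends of the path at ωB97M-V/def2-TZVP//B3LYP-D3(BJ)/def2-SVP in the gas phase that comes to -20.0 kcal/mol. How high is the climb to the saddle point? The barrier in electronic energy above the complex of the two partners in the gas phase, always with the saddle point and the minima on both sides as optimised at B3LYP-D3(BJ)/def2-SVP, comes to 17.8 kcal/mol at B3LYP-D3(BJ)/def2-SVP, 22.3 kcal/mol at B3LYP/6-31G(d), 19.0 kcal/mol at M06-2X/6-311+G(d,p), 19.5 kcal/mol at ωB97X-D/def2-SVP and 21.8 kcal/mol at ωB97M-V/def2-TZVP. The blind forecast of 17.0 kcal/mol for the barrier in electronic energy above the complex of the two partners at ωB97M-V/def2-TZVP//B3LYP-D3(BJ)/def2-SVP in the gas phase lies 4.8 kcal/mol under the calculated value.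

Next comes the geometry of that saddle point, which carries a single imaginary frequency of 1277i cm-1. Start at boron, where the path opens with B6-H6 measuring 1.23 Å at the reactant end of the path and the saddle point shows B6-H6 measuring 1.33 Å at the transition state. On the carbon side the optimised structure has H6-C8 measuring 1.59 Å, against H6-C8 measuring 1.11 Å at the product end of the path. The blind forecast of 1.45 Å for H6-C8 at the transition state is 0.14 Å shorter than the calculated value and counts as a hit.

The bond from H3 to N3 starts with H3-N3 measuring 1.05 Å at the reactant end of the path and shows H3-N3 measuring 1.27 Å at the transition state in the computed saddle point. The forecast of 1.15 Å for H3-N3 is 0.12 Å shorter than the calculated value and counts as a hit. The new contact of H3 comes in with H3-N4 measuring 1.32 Å, against H3-N4 measuring 1.02 Å at the product end of the path.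

What moves in the imaginary mode? H3-N4 makes up 43% of the stretching of the four forming and breaking bonds in the imaginary mode, and H3-N3 makes up 43% of the stretching of the four forming and breaking bonds in the imaginary mode. H6-C8 makes up 9% of the stretching of the four forming and breaking bonds in the imaginary mode, and B6-H6 makes up 5% of the stretching of the four forming and breaking bonds in the imaginary mode. By this measure the guess that the hydride move would carry the barrier does not hold: the mode is mostly the proton's move.

What does it cost to bring the two molecules into this shape? The electronic distortion energy of partner A at B3LYP-D3(BJ)/def2-SVP in the gas phase, 28.8 kcal/mol, is larger than that of partner B, 10.3 kcal/mol. Once bent into place, the partners meet with an electronic interaction energy of -33.5 kcal/mol between the two distorted partners at the transition state at B3LYP-D3(BJ)/def2-SVP in the gas phase.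

By bond order is meant the Wiberg bond order in the IAO basis, by charge the IAO charge, at B3LYP-D3(BJ)/def2-SVP. Around H3 the saddle point shows an H3-N3 bond order of 0.48 at the transition state and an H3-N4 bond order of 0.42. Around H6 stand a B6-H6 bond order of 0.65 and an H6-C8 bond order of 0.28. Although the forecast lengths count as hits, H3 lies further from N3, and H6 closer to B6, than the forecaster pictured. The two links between heavy atoms carry a C8-N4 bond order of 1.49 and a B6-N3 bond order of 0.93. H3-N3 has covered 40% of the way to its product bond order, and H3-N4 has covered 39% of the way to its product bond order. H3-N3 and H3-N4 are about equally far along at the transition state. B6-H6 has covered 34% of the way to its product bond order at the transition state, and H6-C8 has covered 30% of the way to its product bond order. B6-H6 and H6-C8 are about equally far along at the transition state. On average the four forming and breaking bonds stand at 36% of their change in bond order at the transition state. The blind forecast that the transition state would be central does not hold: this is an early transition state.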